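I start with what is drawn. The reactant is `COc1ccccc1[C@@H:1]1[CH2:5][C:2](=O)[N:8]1C`. It holds a four-membered ring made of C1, C5, C2 and N8. C1 carries the aryl group, and that aryl group has a methoxy group next to the point of attachment. C5 is a plain methylene. C2 is the carbonyl carbon. N8 bears a methyl group and sits between C2 and C1.

Now the products. I see `COc1ccccc1[CH:1]=[CH2:5]` and `C[N:8]=[C:2]=O`. The ring has come apart into two molecules. Two bonds do that. C5-C2 breaks. C1-N8 breaks. What is left of the ring is kept in two parts. C5-C1 rises to a double bond and gives the vinyl group on the arene. N8-C2 rises to a double bond, and the carbonyl carbon ends up doubly bonded on both sides. That is all the bookkeeping the step needs.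

I commit to that reading and move on to the energy. The saddle point and the minima on both sides were optimised once, at B3LYP-D3(BJ)/def2-SVP in the gas phase. The other levels are single points on those geometries. Before any number I fix the convention: energies are given in electronic energy at B3LYP-D3(BJ)/def2-SVP in the gas phase, unless something else is named, and a barrier is counted from the reactant at its lowest located minimum.

My questions are these. How high is the barrier for opening the ring at the level of the geometries? What does each of the other levels make of it? By how much does each number differ?

The barriers come first, in one go: on the geometries optimised at B3LYP-D3(BJ)/def2-SVP, the saddle point's and those of the minima on both sides, the barrier in electronic energy above the reactant at its lowest located minimum in the gas phase comes to 46.9 kcal/mol at B3LYP-D3(BJ)/def2-SVP, 45.6 kcal/mol at B3LYP/def2-SVP and 51.7 kcal/mol at ωB97M-V/def2-TZVP.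

Next I turn to the products' side. At the geometries' own level the calculation finds a reaction energy in electronic energy between the separate, relaxed molecules of the two sides at B3LYP-D3(BJ)/def2-SVP in the gas phase that comes to 18.8 kcal/mol. With the dispersion term left out I get a reaction energy in electronic energy between the separate, relaxed molecules of the two sides at B3LYP/def2-SVP//B3LYP-D3(BJ)/def2-SVP in the gas phase that comes to 11.5 kcal/mol. The third level yields a reaction energy in electronic energy between the separate, relaxed molecules of the two sides at ωB97M-V/def2-TZVP//B3LYP-D3(BJ)/def2-SVP in the gas phase that comes to 20.0 kcal/mol.

Now the shifts of the barrier, in the same order of levels. I take the neighbouring level to start with: set against B3LYP-D3(BJ)/def2-SVP, B3LYP/def2-SVP//B3LYP-D3(BJ)/def2-SVP lowers the barrier, counted from the reactant at its lowest located minimum, by 1.3 kcal/mol, both in electronic energy in the gas phase. Then the remaining level: set against B3LYP-D3(BJ)/def2-SVP, ωB97M-V/def2-TZVP//B3LYP-D3(BJ)/def2-SVP raises the barrier, counted from the reactant at its lowest located minimum, by 4.8 kcal/mol, both in electronic energy in the gas phase.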